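What sits on the reacting atoms in `[Cl:4][C:5][Cl:3].Cc1ccc(C(C)(C)[C:7]#[CH:2])cc1>>Cc1ccc(C(C)(C)[C:7]2=[CH:2][C@:5]2([Cl:4])[Cl:3])cc1`? C5 is the carbon of `[Cl:4][C:5][Cl:3]`, and as drawn it has two neighbours, Cl4 and Cl3, and nothing else. C2 is the terminal carbon of the alkyne `[CH:2]#[C:7]C(C)(C)c1ccc(C)cc1` and carries one hydrogen. C7, at the other end of the triple bond, carries no hydrogen. Its substituent is a quaternary carbon, which bears two methyl groups and a benzene ring, and that ring has a methyl group of its own in the para position.

The step drawn here, read from left to right, is an addition of a singlet carbene to an alkyne (a cyclopropene forms).

Which bonds are new? Two bonds form, C5-C2 and C5-C7. Each of them starts from the same carbon, C5, and each ends at one end of the triple bond. The two ends differ as drawn: C2 is the end with the hydrogen, and C7 is the end with the quaternary carbon.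

What becomes of the alkyne? C2-C7 drops to a double bond. No bond breaks as drawn. C2 keeps its hydrogen, and C7 keeps its bond to the quaternary carbon, so the substituent stays where it was.

What becomes of the chlorines? Cl4 and Cl3 both stay on C5 in `Cc1ccc(C(C)(C)[C:7]2=[CH:2][C:5]2([Cl:4])[Cl:3])cc1`. C5 now has four neighbours as drawn: Cl4, Cl3, C2 and C7.

What does the product hold that the reactants lack? It holds a three-membered ring with a double bond inside it. The members of that ring are C5, C2 and C7, and the double bond joins C2 and C7.

Which parts of the molecule stay as they are? The quaternary carbon with its two methyl groups, the benzene ring and the methyl group on that ring appear unchanged on both sides of the arrow. The quaternary carbon stands next to C7, and the benzene ring is attached to the quaternary carbon.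

At B3LYP-D3(BJ)/def2-SVP in the gas phase: electronic energies, counted from the complex of the two partners; a bond's progress is the share made of its change in Wiberg bond order between the path's two ends.

3.5 kcal/mol is the barrier, -67.9 kcal/mol the reaction energy.

The saddle point in numbers: C5-C2 2.61 Å (bond order 0.25) and C5-C7 2.17 Å (bond order 0.27).

At the saddle point the two forming bonds have come 24% of their way on the mean; its class, 45 steps computed alike, has a median of 26%, with eight of ten from 18% to 31%: this step lies inside that span.

Cut in two at their median reaction energy, -66.8 kcal/mol, these steps part so: the more downhill half has its saddle points at a median of 26%, the other half at 24%: 2 points apart, the more downhill half the further along, but step by step the tie runs the other way (a correlation of +0.56 between reaction energy and progress): in this class the two halves do not part clearly; this step is of the more downhill half.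

Three classes computed alike, in the order of their median reaction energies, each with that median and with the median of how far the bonds have come at its saddle points: this step's class, 45 steps: -66.8 kcal/mol, 26%; a 1,3-dipolar cycloaddition of an azimine to an alkene, 45 steps: -26.9 kcal/mol, 39%; a Cope rearrangement, 509 steps: -2.0 kcal/mol, 49%.

Eight of ten or more of the steps of this step's class keep within 8 points of its median; allow for as much on a next step of the class.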